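Put yourself in the forecaster's seat, with nothing but the drawn structures of `[H]/N=[C:5](\C)[N:6](N)[C:3]1=[C:8]([CH3:7])C1>>N/[N:6]=[C:3]1\C[C:8]1=[CH2:7].[H]/N=[CH:5]\C` in front of you. The forecaster thought at once of a hydrogen handed round a six-membered ring while the molecule splits in two.

Let us read the drawing for ourselves. The reactant is `[H]/N=[C:5](\C)[N:6](N)[C:3]1=[C:8]([CH3:7])C1`. The reacting atoms are H7, C7, C8, C3, N6 and C5, and they make a ring of six. Between the reactant and the products, C7-H7 breaks, C5-H7 forms and N6-C5 breaks. C7-C8 rises to a double bond, C3-C8 drops to a single bond, and N6-C3 rises to a double bond. What comes of it? Two molecules, `N/[N:6]=[C:3]1\C[C:8]1=[CH2:7]` and `[H]/N=[CH:5]\C`.

How did the forecaster weigh the barrier? The forecaster reasoned that turning the ring double bond into one outside the three-membered ring should make the step easier than an ordinary fragmentation of this kind. It reasoned that the new double bond at N6 would be conjugated with the new alkene, and that this gain should be partly felt at the transition state. Against that, the forecaster argued that N6-C5 should be stronger than a plain single bond, since the lone pair on nitrogen was thought to be shared with the neighbouring imine. It reasoned too that C5 would have to change its hybridisation to take up the hydrogen (mistakenly as regards any net change, since C5 is trigonal in both reactant and product), and that the methyl hydrogen should be an ordinary one to remove. Weighing these, the forecaster expected a barrier reduced by the helpful effects, one that should remain a real obstacle.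

And the look of the transition state? The forecaster assumed that the step would release energy and that H7 would sit between two carbons of like affinity. The forecaster concluded that the hydrogen transfer should be close to symmetric, with C7-H7 expected somewhat shorter than C5-H7, and that the transition state as a whole should be central.

Now to the calculation, geometry before energy. At the saddle point the calculation gives C5-H7 at 1.65 Å and C7-H7 at 1.20 Å and N6-C5 at 2.31 Å at the transition state. Where does the hydrogen sit, then? C5-H7 at the transition state, 1.65 Å, is longer than C7-H7, 1.20 Å.

For how far each bond has changed you need a definition: by bond order is meant the Wiberg bond order in the IAO basis, by charge the IAO charge, at B3LYP-D3(BJ)/def2-SVP on the data set's geometries. On the hydrogen transfer: C5-H7 has made 27% of its change in bond order at the transition state, and C7-H7 has made 28% of its change in bond order. On the bond between nitrogen and carbon: N6-C5 has made 69% of its change in bond order. Over the three of them, on average the three forming and breaking bonds stand at 42% of their change in bond order. The calculation also gives a synchronicity of 0.67 at the transition state.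

Now the energies, and a word on convention comes with them: what follows is electronic energy at B3LYP-D3/TZVP in the gas phase wherever nothing else is named, with each barrier counted from the reactant as the data set optimised it on its own. The saddle point and the energies, at B3LYP-D3/TZVP, come from the RGD1 data set, which assigned the saddle point to this reaction with a trained classifier and reports no path followed from it at a DFT level; ours, on the data set's geometries, are the bond orders and charges, at B3LYP-D3(BJ)/def2-SVP. How high is the barrier? The calculation gives a barrier in electronic energy at B3LYP-D3/TZVP in the gas phase (above the reactant as the data set optimised it on its own) that comes to 75.5 kcal/mol. For the balance of the two sides it gives a 20.8 kcal/mol reaction energy in electronic energy at B3LYP-D3/TZVP in the gas phase (between the molecules of the two sides, each as the data set optimised it on its own). At this level the calculation puts the step uphill, so the forecaster's assumption that energy would be released does not hold. For the way back it gives a reverse barrier in electronic energy at B3LYP-D3/TZVP in the gas phase (above the separate products, each as the data set optimised it on its own) that comes to 54.7 kcal/mol.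

That leaves the verdicts, item by item. On the barrier: the blind forecast of 34.0 kcal/mol for the barrier in electronic energy at B3LYP-D3/TZVP in the gas phase (above the reactant as the data set optimised it on its own) was 41.5 kcal/mol too low. On the forming bond to hydrogen: the blind forecast of 1.42 Å for C5-H7 at the transition state was 0.23 Å too short. On the breaking bond to hydrogen: the forecast of 1.34 Å for C7-H7 was 0.14 Å too long, which counts as a hit. On the position of the saddle point: the blind forecast that the transition state would be central holds: the saddle point is central.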